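`[H]/N=[C:7](/N)[CH:9](C)[O:8][C:3](C)=O`

At the saddle point of this step the reacting atoms C3, O8, C9 and C7 form a ring of four atoms: `[H]/N=[C:7](/N)[CH:9](C)[O:8][C:3](C)=O>>C[CH:9]=[O:8].[H]/N=[C:7](/N)[C:3](C)=O`. In this step a carbon-carbon bond forms, a carbon-carbon bond breaks, a carbon-oxygen bond breaks and a carbon-oxygen single bond becomes a double bond; the steps of its class, steps that start from one molecule, taken from two public data sets and computed anew, all share this pattern of bonds between the same elements. For the class it counts which bonds change and which of them share an atom, nothing else in the molecule; no member has more than 10 non-hydrogen atoms. The single reactant, `[H]/N=[C:7](/N)[CH:9](C)[O:8][C:3](C)=O`, is an open-chain ester that holds no formal charge. Its acyl part is an acetyl group: C3 bears a methyl group, a doubly bonded oxygen and the ester oxygen O8. O8 is also bonded to C9, which bears a hydrogen, a methyl group and C7. C7 is the carbon of an amidine unit, doubly bonded to an imine nitrogen that carries one hydrogen and singly bonded to an amino nitrogen; C9 is its third neighbour. C3 and C7 each carry a double bond to a heteroatom in the drawing, C3 to oxygen and C7 to nitrogen, and C9 carries none. C3 and C7 stand three bonds apart, along the chain through O8 and C9. In the step the new bond C3-C7 forms, C9-C7 breaks, C3-O8 breaks, and C9-O8 rises to a double bond. One molecule gives two. In acetaldehyde, `C[CH:9]=[O:8]`, C9 bears its hydrogen and methyl group and is doubly bonded to O8. In `[H]/N=[C:7](/N)[C:3](C)=O`, the acetyl carbon C3 stands directly on the amidine carbon C7. One level throughout, B3LYP-D3(BJ)/def2-SVP, geometries and harmonic frequencies included; 298.15 K, an ideal gas at 1 atm; in this class one molecule passes through the saddle point; each barrier is taken from the minimum at the reactant end of the path. A free energy of activation holds more than the electronic barrier: the changes in zero-point energy and thermal enthalpy, and the entropy change times minus the temperature. In free energy the barrier of this step reads 80.9 kcal/mol, in electronic energy 82.0 kcal/mol: they differ by the correction, -1.1 kcal/mol. 101 steps counted for the class: a median correction of -2.6 kcal/mol, four in five between -4.7 kcal/mol and -1.3 kcal/mol; this step's correction lies over that range. Taking 2.6 kcal/mol off the electronic barrier of each of these steps gave the one in free energy to within 2.1 kcal/mol in at least four cases in five: the margin to keep. What the median correction gives here, 79.4 kcal/mol, misses the computed 80.9 kcal/mol by 1.5 kcal/mol: inside the margin; the margin is the longer of that range's two sides from the median, so a step beyond the end nearer the median can still lie inside it.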